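Look first at what sits around the reacting atoms in `C1O[C@@H:1]2[C@@H]3[C@H]1[O:5][C@@H:8]32>>C1O[CH2:1][C@@H]2[C@H]1[O+:5]=[C-:8]2`. C8 carries O5 and H8, C1 carries the ring ether oxygen and one unnamed hydrogen, and C1 and C8 are bonded to each other. A class means here the same pattern of bonds that form, break or change their order, between the same elements; its members are steps of two public data sets, computed anew.

The reactant has five carbons and two oxygens, packed into three rings that share atoms. C1, C8 and an unlabelled ring carbon make up a three-membered all-carbon ring. That third carbon bears one hydrogen and is bonded to a further carbon with one hydrogen, which carries O5 and a methylene group. C8, O5 and these two carbons close a four-membered ring. C1, the ether oxygen, the methylene group and the same two carbons close a five-membered ring. Both oxygens are drawn as ethers, each with two carbon neighbours, and no atom of the molecule carries a formal charge.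

In this step H8 passes from one carbon to its neighbour. C8-H8 breaks, C1-H8 forms, and in the same step C1-C8 breaks, which opens the three-membered all-carbon ring. C8-O5 rises to a double bond. At the saddle point C1, C8 and H8 form a ring of reacting atoms, and C8-O5 lies outside it. In the product C1 is a methylene carbon with two hydrogens, and C8 bears no hydrogen, has a formal negative charge and is bonded only to O5 and one ring carbon. O5 bears a formal positive charge.

Both barriers are electronic energies in the gas phase, counted from the minimum at the reactant end of the path, on geometries from B3LYP-D3(BJ)/def2-SVP. The barrier of this step: 49.8 kcal/mol at B3LYP/def2-SVP; 49.5 kcal/mol at B3LYP-D3(BJ)/def2-SVP; the move, -0.3 kcal/mol. Over 223 steps of the class, computed alike, that change has a median of -0.3 kcal/mol; its middle eight tenths run from -0.6 kcal/mol to +0.2 kcal/mol: this step lies inside that span. Between B3LYP/def2-SVP and B3LYP-D3(BJ)/def2-SVP the class's median move is small, -0.3 kcal/mol: on a next step of this class computed alike it is the allowance that counts: 0.5 kcal/mol around the barrier at B3LYP/def2-SVP with the median added, as in eight of ten or more of these steps. On this step itself 49.8 kcal/mol with the median added gives 49.5 kcal/mol, 0.0 kcal/mol from the 49.5 kcal/mol at B3LYP-D3(BJ)/def2-SVP: within that allowance; without the median added the miss is 0.3 kcal/mol; this step is itself among the 223 steps counted.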